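What changes in this boron compound, and how high is the barrier for that change?

Start with the groups at the reacting atoms: a dimethylboryl group sits on a methylene carbon, and that methylene sits next to a carbonyl carbon whose other neighbour is a second methylene carrying a cyano group. The step as drawn is `C[B:8](C)[CH2:6][C:7](CC#N)=[O:3]>>C[B:8](C)[O:3][C:7](CC#N)=[CH2:6]`.

The step drawn here, read from left to right, is a 1,3-shift of boron from carbon to oxygen in an alpha-boryl ketone.

Take the reactant atom by atom. B8 carries two methyl groups and C6, so it is bonded to three carbons and has no bond to oxygen. C6 is the methylene, with two hydrogens, B8 and C7 as its four neighbours. C7 holds O3 by a double bond, and it holds C6 and the cyanomethyl arm by single bonds. O3 is bonded to C7 alone. The chain of reacting atoms runs B8, C6, C7, O3, so boron and oxygen stand at its two ends, with C6 and C7 between them. No atom carries a formal charge, and one molecule stands on each side of the arrow, with the same atoms on both.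

Now the changes. B8-O3 forms, and B8-C6 breaks. C6-C7 rises to a double bond, and C7-O3 drops to a single bond. Boron now bears two methyl groups and O3, while C6 is a terminal methylene on C7. The cyanomethyl arm on C7 and the two methyl groups on boron stay as drawn in the reactant.

On geometries from B3LYP-D3(BJ)/def2-SVP throughout: electronic energies in the gas phase, with barriers from the reactant at its lowest located minimum. The barrier of this step: 13.5 kcal/mol at M06-2X/def2-TZVP; 13.4 kcal/mol at ωB97M-V/def2-TZVP; the move, -0.1 kcal/mol. Its class, 64 steps computed alike, has a median of +0.5 kcal/mol for that change, with eight of ten from +0.1 kcal/mol to +1.0 kcal/mol: this step lies under the lower end of that span. Between M06-2X/def2-TZVP and ωB97M-V/def2-TZVP the class's median move is small, +0.5 kcal/mol: on a next step of this class computed alike it is the allowance that counts: 0.5 kcal/mol around the barrier at M06-2X/def2-TZVP with the median added, as in eight of ten or more of these steps. On this step itself 13.5 kcal/mol with the median added gives 14.0 kcal/mol, 0.6 kcal/mol from the 13.4 kcal/mol at ωB97M-V/def2-TZVP: outside that allowance; with nothing added the two barriers lie 0.1 kcal/mol apart; this step is one of the 64 steps counted.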